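How high is the barrier of the step drawn below, and how does that figure depend on the level of theory and the medium? In `c1ccc([CH:7]=[N+:1]=[N-:3])cc1.C[C:4]#[CH:8]>>C[C:4]1=[CH:8][N:3]=[N:1][C@@H:7]1c1ccccc1`, C7 carries the phenyl group and one hydrogen, and it is bonded to N1. The diazo group is drawn with a positive charge on N1 and a negative charge on N3. In the alkyne, C4 carries the methyl group and C8 carries one hydrogen. As drawn, from left to right, this step is a 1,3-dipolar cycloaddition of a diazo compound to an alkyne. C7-C4 and N3-C8 are the two bonds that form, and the product is a ring of five atoms. C7-N1 drops to a single bond, and the carbon-carbon triple bond of the alkyne stands as a double bond in the product.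

The forecaster reasoned that the phenyl group would stabilise the diazo dipole by conjugation. It reasoned that this conjugation would be given up as C7 pyramidalises, which should raise the barrier. The forecaster judged the alkyne to be an unactivated partner for a diazo dipole. It expected the methyl group to lower that reactivity further by raising the lowest unoccupied orbital of the alkyne. The forecaster reasoned that two strong sigma bonds would replace weak pi bonds and that the formal charge separation of the dipole would be relieved. It thought that the saturated carbon of the product ring should give some of that gain back.

Energies are given in electronic energy at ωB97M-V/def2-TZVP//B3LYP-D3(BJ)/def2-SVP in the gas phase and a barrier is counted from the separated molecules, unless something else is named. The calculation finds a barrier that comes to 18.0 kcal/mol in electronic energy above the separated molecules at ωB97M-V/def2-TZVP//B3LYP-D3(BJ)/def2-SVP in the gas phase. The blind forecast of 22.0 kcal/mol for the barrier in electronic energy above the separated molecules at ωB97M-V/def2-TZVP//B3LYP-D3(BJ)/def2-SVP in the gas phase turned out 4.0 kcal/mol too high.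

The answer also depends on the functional and the basis set. On the geometries optimised at B3LYP-D3(BJ)/def2-SVP, the saddle point's and those of the minima on both sides, the barrier in electronic energy above the separated molecules in the gas phase comes to 14.5 kcal/mol at B3LYP-D3(BJ)/def2-SVP, 17.7 kcal/mol at M06-2X/6-311+G(d,p), 18.1 kcal/mol at ωB97X-D/6-311+G(d,p), 20.0 kcal/mol at ωB97X-D/def2-TZVP and 18.0 kcal/mol at ωB97M-V/def2-TZVP. Starting from the level of the geometry, from B3LYP-D3(BJ)/def2-SVP to M06-2X/6-311+G(d,p)//B3LYP-D3(BJ)/def2-SVP the barrier, counted from the separated molecules, rises by 3.2 kcal/mol; both barriers are in electronic energy in the gas phase. Likewise, from B3LYP-D3(BJ)/def2-SVP to ωB97X-D/6-311+G(d,p)//B3LYP-D3(BJ)/def2-SVP the barrier, counted from the separated molecules, rises by 3.6 kcal/mol; both barriers are in electronic energy in the gas phase. In the same comparison, from B3LYP-D3(BJ)/def2-SVP to ωB97X-D/def2-TZVP//B3LYP-D3(BJ)/def2-SVP the barrier, counted from the separated molecules, rises by 5.5 kcal/mol; both barriers are in electronic energy in the gas phase.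

The medium comes next. At B3LYP-D3(BJ)/def2-SVP, in electronic energy, a conductor-like polarizable continuum model of acetonitrile in place of the gas phase raises the barrier, counted from the separated molecules, by 1.8 kcal/mol, and at B3LYP-D3(BJ)/def2-SVP, in electronic energy, the SMD (solvation model based on density) continuum model of acetonitrile in place of the gas phase raises the barrier, counted from the separated molecules, by 1.6 kcal/mol. In the same way, at B3LYP-D3(BJ)/def2-SVP, in electronic energy, a conductor-like polarizable continuum model of toluene in place of the gas phase raises the barrier, counted from the separated molecules, by 1.1 kcal/mol, and at B3LYP-D3(BJ)/def2-SVP, in electronic energy, the SMD (solvation model based on density) continuum model of toluene in place of the gas phase raises the barrier, counted from the separated molecules, by 1.1 kcal/mol.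

The step ends at the product ring. The path has a reaction energy of -42.7 kcal/mol in electronic energy between the minima at the two ends of the path at B3LYP-D3(BJ)/def2-SVP in the gas phase. The step shows a reaction energy of -47.5 kcal/mol in electronic energy between the minima at the two ends of the path at ωB97M-V/def2-TZVP//B3LYP-D3(BJ)/def2-SVP in the gas phase. The calculation adds a reaction energy of -52.3 kcal/mol in electronic energy between the separate, relaxed molecules of the two sides at ωB97M-V/def2-TZVP//B3LYP-D3(BJ)/def2-SVP in the gas phase. The blind forecast of -36.0 kcal/mol for the reaction energy in electronic energy between the separate, relaxed molecules of the two sides at ωB97M-V/def2-TZVP//B3LYP-D3(BJ)/def2-SVP in the gas phase turned out 16.3 kcal/mol too high.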